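`C[Se@@:4]([CH2:3][C:2](C(F)(F)F)=[CH2:7])=[O:1]`

The ring in which the bonds change is the ring of five reacting atoms at the saddle point of this step, O1, Se4, C3, C2 and C7, and the step as drawn is `C[Se@@:4]([CH2:3][C:2](C(F)(F)F)=[CH2:7])=[O:1]>>C[Se:4][O:1][CH2:7][C:2](C(F)(F)F)=[CH2:3]`. The step drawn here, read from left to right, is a [2,3]-sigmatropic rearrangement of an allylic sulfoxide or selenoxide (the Mislow-Evans type). The reactant, `[CH2:7]=[C:2]([CH2:3][Se@:4](C)=[O:1])C(F)(F)F`, is a single neutral molecule with an open chain, and no other molecule takes part as drawn. No formal charge is drawn on any of its atoms. Its selenium atom, Se4, carries three groups: a methyl group, the oxygen O1 on a double bond, and the methylene carbon C3. The drawing marks Se4 as a stereocentre with one defined configuration. C3 is joined to C2, the middle carbon of the allyl unit. C2 bears a trifluoromethyl group and is double-bonded to C7, the methylene end of the alkene. No bond to the trifluoromethyl group or to the methyl group on selenium changes. One bond forms, one breaks, and three others change their order. C7-O1 forms, between the oxygen and the methylene end of the alkene. C3-Se4 breaks, which parts the selenium from its allylic carbon. Se4-O1 drops to a single bond. C7-C2 drops to a single bond, and C2-C3 rises to a double bond. In the product, `[CH2:3]=[C:2]([CH2:7][O:1][Se:4]C)C(F)(F)F`, O1 now bridges the selenium and C7. Selenium bears two single bonds, one to the methyl group and one to O1, and carries no stereocentre mark as drawn. C3 is now the methylene end of the alkene on C2, and C2 keeps its trifluoromethyl group. B3LYP-D3(BJ)/def2-SVP, gas phase, for energies, geometries and harmonic frequencies alike; in this class one molecule passes through the saddle point, and both barriers count from the reactant at its lowest located minimum. Added here is the change in zero-point energy, the energy that a molecule's vibrations keep even at absolute zero. In electronic energy 8.0 kcal/mol, with zero-point energy 7.6 kcal/mol: this reaction's correction comes to -0.4 kcal/mol. 114 reactions counted for the class: a median correction of -0.7 kcal/mol, four in five between -1.0 kcal/mol and -0.5 kcal/mol. A margin of 0.3 kcal/mol around the electronic barrier less 0.7 kcal/mol took in at least four in five of these reactions: keep it for a further reaction. 8.0 kcal/mol less 0.7 kcal/mol leaves 7.3 kcal/mol; computed: 7.6 kcal/mol; the gap, 0.3 kcal/mol, lies inside the margin.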